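Student: What sits at the reacting atoms of this step, and which bonds change?

Tutor: Read the drawing, `[N-:4]=[N+:6]=[O:8].COc1ccccc1C[C:1]#[CH:5]>>COc1ccccc1C[c:1]1[n:4][n:6][o:8][cH:5]1`: C5 is the terminal alkyne carbon and carries a hydrogen, while C1 carries a methylene group joined to a benzene ring, and the ring carbon next to that junction bears a methoxy group. The step drawn here, read from left to right, is a 1,3-dipolar cycloaddition of nitrous oxide to an alkyne. Nitrous oxide is a chain of three atoms joined by two double bonds as drawn: N4 at one end has the formal negative charge, N6 in the middle has the formal positive charge, and O8 stands at the other end. In the alkyne, C1 and C5 share the triple bond. Two bonds form, N4-C1 and O8-C5. The nitrogen end of nitrous oxide bonds to the carbon with the methylene group, and the oxygen end bonds to the carbon with the hydrogen. The product has a ring of five atoms, in the sequence C1, N4, N6, O8, C5, and it is drawn with no formal charges.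

One level serves throughout, B3LYP-D3(BJ)/def2-SVP, and the energies are electronic; the structures are the gas-phase ones throughout, and a solvent model is laid on them in single-point calculations; as its zero a barrier has the separated molecules. This step has a barrier of 22.6 kcal/mol in the gas phase and one of 24.7 kcal/mol in a conductor-like polarizable continuum model of acetonitrile: the change of medium shifts the barrier by +2.1 kcal/mol. With 99 steps of this class counted, the shift of the barrier has +1.7 kcal/mol as its median and +1.3 kcal/mol to +2.3 kcal/mol as the span of eight in ten; this step, itself counted, lies within that span. As for a further step of this class, to get the barrier in the conductor-like model of acetonitrile, add 1.7 kcal/mol to the one in the gas phase, the margin being 0.6 kcal/mol (so far does the span reach from its median); no error of a continuum model is in that margin, only the spread of the shift. Taking this step as the case, 22.6 kcal/mol plus 1.7 kcal/mol is 24.3 kcal/mol, and the calculation in the conductor-like model of acetonitrile has 24.7 kcal/mol, a distance of 0.4 kcal/mol, inside the margin; with nothing added the gap would be 2.1 kcal/mol.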